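`c1coc([C@@H:7]([CH3:2])[O:8][CH:4]=[O:3])c1>>c1coc([CH:7]=[CH2:2])c1.[O:8]=[CH:4][OH:3]`

`CC(=O)c1ccc([C@@H:7]([CH3:2])[O:8][CH:4]=[O:3])cc1>>CC(=O)c1ccc([CH:7]=[CH2:2])cc1.[O:8]=[CH:4][OH:3]`

Taken from left to right as drawn, each of the two reactions is an ester pyrolysis (syn elimination of an acid from a carboxylic or carbonic ester).

The 2-furyl member and the 4-acetylphenyl member share one reacting core. On the left-hand side stands a single molecule, an ester of formic acid in which O8 links C4 to C7, C4 carries a double bond to O3, and C7 carries the methyl carbon C2, one of whose hydrogens is H2. On the right-hand side stand two molecules: formic acid, with O8 as its double-bonded oxygen and O3 as its hydroxyl oxygen bearing H2, and an alkene with C7 and C2 as its two doubly bonded carbons. The right-hand side has the new bond H2-O3. H2-C2 breaks, and C7-O8 breaks. C2-C7 rises to a double bond, O8-C4 rises to a double bond, and C4-O3 drops to a single bond. The one group that is changed is the ring substituent on C7, an atom whose bonds change, and it is bonded there on both sides. In the 2-furyl member it is a five-membered ring with one oxygen, joined to C7 through the ring carbon next to that oxygen. In the 4-acetylphenyl member it is a six-membered carbon ring, joined to C7 through one ring carbon; its acetyl group stands on the opposite ring carbon, further off from the atoms whose bonds change.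

The level B3LYP-D3(BJ)/def2-SVP and the gas phase are common to the four reaction energies; a difference of 1.0 kcal/mol or less is too close to call; above that, the lower reaction energy is the more negative or less positive one; the structures of reactants and products were optimised once, at B3LYP-D3(BJ)/def2-SVP, and their harmonic frequencies come from that level too; either member's reaction energy is a difference between the separate, relaxed molecules of the two sides: right-hand side less left-hand side; in the free energies the temperature is 298.15 K and each molecule is an ideal gas at 1 atm; two product molecules have more free motion than the one reactant had, and only the free energy counts that gain of entropy. The 2-furyl member's reaction energy in electronic energy amounts to 17.2 kcal/mol, the 4-acetylphenyl member's to 18.9 kcal/mol; the difference comes to 1.7 kcal/mol, and the lower value belongs to the 2-furyl member. Taken in free energy, the reaction energy is 2.9 kcal/mol in the 2-furyl member's case and 5.0 kcal/mol in the 4-acetylphenyl member's: the 2-furyl member is lower in reaction energy by 2.1 kcal/mol. The 4-acetylphenyl member's reaction energy less the 2-furyl member's equals the energy of an exchange on paper, in which the 4-acetylphenyl member's reaction runs forwards and the 2-furyl member's backwards. The shifts from electronic energy to free energy are -14.3 kcal/mol (the 2-furyl member) and -13.9 kcal/mol (the 4-acetylphenyl member); with its sign, the difference is +1.7 kcal/mol before and +2.1 kcal/mol after the change, 0.4 kcal/mol apart. For this class the count runs over 204 pairs, which draw on 220 reactions: signs aside, the median is 14.7 kcal/mol for a reaction energy's shift and 0.6 kcal/mol for a difference's change, and 1.1 kcal/mol bounds the change in eight pairs out of ten; of 128 pairs with a lower member in electronic energy, that member is still the lower in free energy in 111, the other one in none, and the call is too close in 17; this pair is one of the pairs counted for the class. If a further pair from the class is to be judged, the difference in free energy can be put equal to the one in electronic energy, a rule that is off by 1.1 kcal/mol or less eight times out of ten; the lower member stays the lower in 111 of 128 pairs that can be ranked; single reaction energies are shifted at least twice as much, 14.7 kcal/mol against 0.6 kcal/mol in the median; the accuracy of the harmonic treatment is not what these counts test. Carried over unchanged, this pair's difference would be off by 0.4 kcal/mol, within the 1.1 kcal/mol allowed; in electronic energy as in free energy, the lower reaction energy belongs to the 2-furyl member.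

How often such an estimate holds was counted on some computed cases of the class; for further cases it may hold less often.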